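Two reactions make up this case: the methyl member, `C[C:7](=[O:1])/[CH:4]=[CH:5]\[O:6][C:9](C)=O>>C/[C:7]([O:1][C:9](C)=O)=[CH:4]/[CH:5]=[O:6]`, and the 2-pyridyl member, `C[C:9](=O)[O:6]/[CH:5]=[CH:4]\[C:7](c1ccccn1)=[O:1]>>C[C:9](=O)[O:1]/[C:7](c1ccccn1)=[CH:4]\[CH:5]=[O:6]`. One class holds both reactions shown: taken from left to right as drawn, either one is a 1,5-shift of an acyl group between the two oxygens of an enol ester of a 1,3-dicarbonyl compound.

Both reactions share the chain O1, C7, C4, C5, O6 and an acetyl group whose carbonyl carbon is C9. The left-hand side of each is an enol ester with the acetyl group on O6 and a ketone at C7; the right-hand side is an enol ester with the acetyl group on O1 and an aldehyde at C5. In both reactions O1-C9 forms and O6-C9 breaks. C7-C4 rises to a double bond, C5-O6 rises to a double bond, O1-C7 drops to a single bond and C4-C5 drops to a single bond. The one group changed from member to member is the substituent on C7: a methyl group in the methyl member, and in the 2-pyridyl member a 2-pyridyl ring, bound through the ring carbon next to the nitrogen. On both sides of each reaction this group sits directly on C7, an atom whose bonds change: on the ketone carbon at the left, on the alkene carbon bearing O1 at the right.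

Two reaction energies within 1.0 kcal/mol of each other are too close to call; otherwise the more negative one is named as the lower; structures are not part of the comparison: reactants and products are the gas-phase ones in both media; only the medium changes; the reaction energies stay electronic and at B3LYP-D3(BJ)/def2-SVP; a reaction energy is, for both members, the difference between the reactant and the product, each at its lowest located minimum, left-hand side subtracted from right-hand side. For the reaction energy in the gas phase the calculation returns 0.9 kcal/mol for the methyl member and 2.0 kcal/mol for the 2-pyridyl member, so that the methyl member lies 1.1 kcal/mol lower. In a conductor-like polarizable continuum model of toluene the methyl member shows a reaction energy of 1.6 kcal/mol, the 2-pyridyl member one of 2.3 kcal/mol: too close to call, the difference being 0.7 kcal/mol. The difference, the 2-pyridyl member's reaction energy less the methyl member's, is what a formal exchange would cost or give: the 2-pyridyl member's reaction forwards together with the methyl member's backwards. On going from the gas phase to the conductor-like model of toluene the reaction energy of the methyl member shifts by +0.7 kcal/mol, the one of the 2-pyridyl member by +0.3 kcal/mol; the difference between the two changes by 0.4 kcal/mol, from +1.1 kcal/mol to +0.7 kcal/mol. For this class the count runs over 292 pairs, which draw on 222 reactions: one reaction energy shifts by 0.1 kcal/mol and a pair's difference by 0.2 kcal/mol (median sizes); in eight pairs out of ten the difference changes by 0.4 kcal/mol at most; a lower member is named in the gas phase in 76 pairs; in the conductor-like model of toluene that member stays lower in 63, gives way in none, and the call is too close in 13; this pair is part of that count. On a further pair from this class, take the difference in the conductor-like model of toluene to be its value in the gas phase: within 0.4 kcal/mol of that value eight times out of ten; in 63 of the 76 ranked pairs the lower member stays the same; for a single reaction energy the median shift, 0.1 kcal/mol, is not above the 0.2 kcal/mol by which a difference changes; agreement between the two settings is counted; the accuracy of the continuum model is a separate matter. Carried over unchanged, this pair's difference would be off by 0.4 kcal/mol, within the 0.4 kcal/mol allowed; the ranking that can be given in the gas phase, with the methyl member lower, is too close to call in the conductor-like model of toluene.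

How often such an estimate holds was counted on some computed cases of the class; for further cases it may hold less often.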